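`C=C/[CH:1]=[N+:7](/C)[CH2-:2].C[Se][CH:9]=[CH2:3]`

Two new bonds have to be made here, C1-C3 and C2-C9, and no bond has to be broken outright. C1-N7 drops to a single bond, and C3-C9 drops to a single bond. Here is the job as drawn: `C=C/[CH:1]=[N+:7](/C)[CH2-:2].C[Se][CH:9]=[CH2:3]>>C=C[C@H:1]1[N:7](C)[CH2:2][C@@H:9]([Se]C)[CH2:3]1`. As drawn, from left to right, this step is a 1,3-dipolar cycloaddition of an azomethine ylide to an alkene.

Take the two partners in turn. The ylide is `C=C/[CH:1]=[N+:7](/C)[CH2-:2]`, and its working part is the chain C1, N7, C2. C1 carries a vinyl group and is double-bonded to N7. N7 carries a methyl group and the formal positive charge. C2 is a methylene end, bonded to N7, and it carries the formal negative charge. The alkene is `C[Se][CH:9]=[CH2:3]`. C3 is its bare methylene end, and C9 carries the methylseleno group.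

Read the labels across and the new connections are plain. C1, the carbon with the vinyl group, goes to the bare end C3, and C2 goes to C9, the carbon with selenium on it. The product is `C=C[C@@H:1]1[CH2:3][C@H:9]([Se]C)[CH2:2][N:7]1C`, a ring of five atoms running C1, N7, C2, C9, C3, with no formal charge left on N7 or C2. The vinyl group stays on C1, the methylseleno group stays on C9, and N7 keeps its methyl group. The path in the calculation is the exo one, with the methylseleno group as the reference group.

For the numbers to come, the level here is B3LYP-D3(BJ)/def2-SVP in the gas phase and the kind of energy electronic energy, save where another is named; a barrier is measured from the complex of the two partners. For the bonds, the bond orders are of Wiberg's kind, in the IAO basis and the charges are IAO charges. The atoms to watch are C1 with C3, and C2 with C9. 3% into the stretch of the path in which the bonds change, the electronic energy at B3LYP-D3(BJ)/def2-SVP in the gas phase stands at 1.0 kcal/mol above the complex of the two partners; C1-C3 is 2.76 Å long (bond order 0.09), C2-C9 is 2.75 Å long (0.10).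

Where does the transition state lie? The transition state is reached at 34% of the stretch of the path in which the bonds change. How high is it? The climb comes out as a barrier of 3.1 kcal/mol in electronic energy above the complex of the two partners at B3LYP-D3(BJ)/def2-SVP in the gas phase. Alongside stands a barrier of 3.5 kcal/mol in electronic energy above the complex of the two partners at ωB97M-V/def2-TZVP//B3LYP-D3(BJ)/def2-SVP in the gas phase. How far along are the forming bonds there? Early or late is judged here by the bond orders: on average the two forming bonds have come 25% of their way at the transition state (early under 40%, late over 60%), which makes it early; the place on the way, in per cent of the stretch, is a second measure. The path runs in one stage.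

Then C1 with C3 again, and C2 with C9. 76% into the stretch of the path in which the bonds change, the electronic energy at B3LYP-D3(BJ)/def2-SVP in the gas phase stands at 17.0 kcal/mol below the complex of the two partners; C1-C3 is 1.98 Å long (bond order 0.74), C2-C9 is 1.89 Å long (0.80). From the point at 76% of that stretch the energy has 32.0 kcal/mol yet to fall to the minimum at the product end of the path. The calculation gives a reaction energy of -49.0 kcal/mol in electronic energy between the minima at the two ends of the path at B3LYP-D3(BJ)/def2-SVP in the gas phase. For steps of this kind the more reliable ωB97M-V/def2-TZVP puts the reaction energy about 9 kcal/mol lower than B3LYP-D3(BJ)/def2-SVP does, which would make it about -58 kcal/mol for this step.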